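`O=[S:9]1(=O)[CH2:8][C:3](c2ccco2)=[CH:6][C@H:4]1c1ccccc1>>O=[S:9]=O.c1ccc(/[CH:4]=[CH:6]/[C:3](c2ccco2)=[CH2:8])cc1`

`O=[S:9]1(=O)[CH2:8][C:3](F)=[CH:6][C@@H:4]1c1ccccc1>>O=[S:9]=O.F[C:3](=[CH2:8])/[CH:6]=[CH:4]/c1ccccc1`

Taken from left to right as drawn, each of the two reactions is a cheletropic loss of sulfur dioxide from a 3-sulfolene to a diene.

One group separates the two structures: C3 carries a 2-furyl group in the 2-furyl member and a fluorine atom in the fluoro member. On the left-hand side of each reaction stands one molecule, a five-membered ring of one sulfur and four carbons. S9, with its two oxygens, is bonded to the methylene carbon C8 and to C4, which carries a phenyl group; C8 is bonded to C3, C3 is bonded to C6 by a double bond, and C6 is bonded to C4. On the right-hand side stand two molecules: sulfur dioxide, made of S9 and its oxygens, and an open-chain diene whose carbons run C8, C3, C6, C4, with the phenyl group at the C4 end. In both members, C8-S9 and C4-S9 break. C8-C3 and C6-C4 each rise to a double bond, and C3-C6 drops to a single bond. The changed group sits on C3 on both sides. On the left, C3 is an atom whose bonds change; it has no bond to S9 and stands next to C8, which does. On the right, the group stands on an inner carbon of the diene, with C3 doubly bonded to C8 and singly bonded to C6, and S9 lies in the separate molecule.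

The reaction energies compared come from the single level B3LYP-D3(BJ)/def2-SVP, for the gas phase; both reaction energies are defined alike: the difference between the separate, relaxed molecules of the two sides, with the left-hand side subtracted; the structures of reactants and products were optimised once, at B3LYP-D3(BJ)/def2-SVP, and their harmonic frequencies come from that level too; which member has the lower, that is the more negative, reaction energy is said only for differences above 1.0 kcal/mol; the conditions behind a free energy are an ideal gas at 1 atm for each molecule, and 298.15 K; one molecule ends as two in both reactions: translation and rotation are gained at the cost of vibration, a gain of entropy that the free energy counts and the electronic energy does not.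

The reaction energies in electronic energy are 9.0 kcal/mol (the 2-furyl member) and 0.5 kcal/mol (the fluoro member); the fluoro member's reaction energy is the lower of the two, by 8.5 kcal/mol.

Taken in free energy, the reaction energy is -7.3 kcal/mol in the 2-furyl member's case and -15.9 kcal/mol in the fluoro member's: the fluoro member is lower in reaction energy by 8.6 kcal/mol.

The difference, the fluoro member's reaction energy less the 2-furyl member's, is what a formal exchange would cost or give: the fluoro member's reaction forwards together with the 2-furyl member's backwards.

The 2-furyl member's reaction energy shifts by -16.3 kcal/mol between electronic energy and free energy; the fluoro member's shifts by -16.4 kcal/mol; the difference was -8.5 kcal/mol and becomes -8.6 kcal/mol: a change of 0.1 kcal/mol.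

For this class the count runs over 406 pairs, which draw on 286 reactions: this change of the kind of energy shifts a reaction energy by 16.4 kcal/mol and the difference within a pair by 0.5 kcal/mol, median sizes; in eight pairs out of ten the difference changes by at most 1.0 kcal/mol; a lower member is named in electronic energy in 299 pairs; in free energy that member stays lower in 274, gives way in none, and the call is too close in 25; this pair was itself counted for the class.

If a further pair from the class is to be judged, take the difference as it stands in electronic energy and use that value in free energy: eight pairs out of ten stay within 1.0 kcal/mol; of the 299 ranked pairs the ranking survives in 274; for a single reaction energy the median shift is 16.4 kcal/mol: at least twice a difference's 0.5 kcal/mol; the accuracy of the harmonic treatment is not what these counts test.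

This pair's own difference changes by 0.1 kcal/mol between the two settings, within the rule's 1.0 kcal/mol; the ranking is the same both times: the fluoro member lies lower in electronic energy and in free energy.

How often such an estimate holds was counted on some computed cases of the class; for further cases it may hold less often.

On the same geometries the more reliable ωB97M-V/def2-TZVP gives electronic reaction energies of +17.7 kcal/mol for the 2-furyl member and +10.6 kcal/mol for the fluoro member.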